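Let us begin with what the forecaster could see, and what it could not. It had the structures and the list of bonds that change, and it had no computed number of any kind. So we put the same things on the board and start from there.

We write the step out in full: `CO/[C:6]([CH:2]=[CH2:9])=[CH:1]\COC/[CH:5]=[CH:3]/Cl>>CO[C:6]1=[CH:2][CH2:9][C@@H:3](Cl)[C@@H:5]2COC[C@@H:1]12`

As drawn, from left to right, this step is an intramolecular Diels-Alder reaction.

Let us walk along the labels. C9 and C2 share a terminal double bond, C2 is joined to C6, and C6 carries the methoxy group and a double bond to C1. From C1 a tether of a methylene, an oxygen and a second methylene runs to C5. C5 is double-bonded to C3, and C3 bears the chlorine. Two bonds form: C9-C3 and C1-C5. C2-C6 rises to a double bond, while C9-C2, C6-C1 and C3-C5 each drop to a single bond. The product holds a six-membered carbon ring fused to a five-membered ring that contains the oxygen. The saddle point we are following has a trans ring fusion.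

Now we retell the forecaster's reasoning, with the board still free of numbers. The forecaster reasoned that the methoxy group on C6 should make C1 the more nucleophilic end of the diene. It reasoned that the chlorine on C3 should make C5 the more electrophilic end of the alkene, which is probably mistaken, since chlorine withdraws mainly from its own carbon and is a weak π donor to the far one. The forecaster expected the tether to hold C1 and C5 close as well. From this the forecaster inferred a short C1-C5 at the saddle point and a long C9-C3. The forecaster concluded that the transition state should be central, because one bond would be advanced while the other would still be long.

The height of the barrier was a separate question. The forecaster thought the tether should prepay the cost of bringing the two ends together. It thought the short tether and the trans fusion should also make the approach more demanding. The forecaster assumed that chlorine should activate the alkene weakly and that methoxy donation should give limited help. From all this the forecaster inferred a figure for the barrier.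

Now we open the calculation. What lies between the two ends of the path?

The path runs in one stage.

How far apart are the reacting carbons at the saddle point? The optimised structure has a C9-C3 distance of 2.36 Å at the transition state, and the forecast of 2.50 Å for C9-C3 was 0.14 Å too long, which counts as a hit. For the other new bond it has a C1-C5 distance of 2.18 Å, and the forecast of 2.05 Å for C1-C5 was 0.13 Å too short, which counts as a hit. The path ends with a C9-C3 distance of 1.53 Å at the product end of the path and a C1-C5 distance of 1.53 Å.

Distances alone leave us wanting a second measure of how far each bond has come, so we fix our terms on the board: by bond order is meant the Wiberg bond order in the IAO basis, by charge the IAO charge, at B3LYP-D3(BJ)/def2-SVP. For the two new bonds, the bond order of C9-C3 at the transition state, 0.31, and that of C1-C5, 0.35, are about the same. The step carries a synchronicity of 0.92 at the transition state. Along the old diene chain we read C2-C6 with a bond order of 1.29 at the transition state, C9-C2 with a bond order of 1.56 and C6-C1 with a bond order of 1.40. The alkene of the tether end shows C3-C5 with a bond order of 1.50. C9-C3 stands at 31% of its change in bond order, and C1-C5 stands at 36% of its change in bond order. On average the two forming bonds stand at 34% of their change in bond order. The blind forecast that the transition state would be central does not hold: the transition state is early.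

That leaves the energies, and we need a convention before we write any of them down. Unless something else is named, an energy here is an electronic energy at B3LYP-D3(BJ)/def2-TZVP on geometries from B3LYP-D3(BJ)/def2-SVP in the gas phase and a barrier is counted from the reactant at its lowest located minimum. How much does the whole step release? The calculation arrives at a reaction energy that comes to -34.8 kcal/mol between the reactant and the product, each at its lowest located minimum, in electronic energy at B3LYP-D3(BJ)/def2-TZVP//B3LYP-D3(BJ)/def2-SVP in the gas phase.

Next we ask what a continuum medium does to the climb. The barrier, counted from the reactant at its lowest located minimum, moves by 0.4 kcal/mol on the way from the gas phase into the SMD (solvation model based on density) continuum model of toluene, at B3LYP-D3(BJ)/def2-SVP, in electronic energy: the two values count as about the same. We try the polar medium too. The barrier, counted from the reactant at its lowest located minimum, moves by 0.9 kcal/mol on the way from the gas phase into the SMD (solvation model based on density) continuum model of acetonitrile, at B3LYP-D3(BJ)/def2-SVP, in electronic energy: the two values count as about the same.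

And how high is the climb when we change the method on the same geometries? With the saddle point and the minima on both sides kept as optimised at B3LYP-D3(BJ)/def2-SVP, the barrier in electronic energy above the reactant at its lowest located minimum in the gas phase comes to 22.8 kcal/mol at B3LYP-D3(BJ)/def2-SVP, 26.0 kcal/mol at M06-2X/6-31G(d), 27.6 kcal/mol at ωB97M-V/def2-TZVP, 28.9 kcal/mol at ωB97X-D/def2-TZVP and 24.6 kcal/mol at B3LYP-D3(BJ)/def2-TZVP. The blind forecast of 25.0 kcal/mol for the barrier in electronic energy above the reactant at its lowest located minimum at B3LYP-D3(BJ)/def2-TZVP//B3LYP-D3(BJ)/def2-SVP in the gas phase was 0.4 kcal/mol too high, which counts as a hit. For steps of this kind the more reliable ωB97M-V/def2-TZVP puts the reaction energy about 10 kcal/mol lower than B3LYP-D3(BJ)/def2-TZVP does, which would make it about -45 kcal/mol for this step.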